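The forecaster had the drawn structures, the bonds that change, the level, the medium and the question; it saw no number from the calculation. This is the step as drawn: `c1([N+](=O)[O-])[c:2]([O:11][CH2:4][CH:8]=[CH2:7])[cH:9][c:3]([cH:5]c1)/C=C(/Sc1ccc(cc1)Br)C(c1c(F)c(F)c(c(F)c1F)F)=O>>c1(c(F)c(c(c(c1F)F)F)C(=O)/C(=C\[C:3]1[C@H:9]([CH2:7][CH:8]=[CH2:4])[C:2](=[O:11])C([N+](=O)[O-])=C[CH:5]=1)Sc1ccc(cc1)Br)F`.

As drawn, the step is the Claisen rearrangement of an allyl aryl ether.

The reactant holds a six-membered benzene ring with three substituents: the allyl ether, a nitro group, and a side chain that carries the bromoaryl sulfide and the pentafluorophenyl ketone. O11 links C2 to the allyl chain of C4, C8 and C7. The nitro group stands on the ring carbon next to C2, and the side chain stands on C3. Between the two drawings C7-C9 forms and C4-O11 breaks. C8-C4 rises to a double bond, and C7-C8 becomes a single bond. In the product O11 is a carbonyl oxygen on C2, and C9 carries a hydrogen and the allyl group.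

The forecaster reasoned that the ring must give up its benzene character in this step, and it expected that cost to be paid in the barrier. The forecaster argued that the nitro group should make the aryloxy fragment a better leaving partner and should loosen the bond to O11. It thought the substituent on C3 could spread developing charge or radical character and could also hinder attack at C9. The forecaster judged that these effects should roughly cancel, with at most a small net lowering against the parent allyl aryl ether. The forecaster concluded that the distant pentafluorophenyl ketone and bromoaryl sulfide groups should have little direct effect. It expected a barrier close to that of the parent ether. The forecaster pictured a somewhat dissociative transition state with both partial bonds long. It expected the break at C4-O11 to run ahead of the new bond at C7-C9, and it expected C7-C9 to stay slightly longer than C4-O11.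

So much for the reading of the structures.

The source of both energies and geometries is a neural network potential, OrbMol v2. Energies are gas-phase electronic energy, counted from the minimum on the reactant side, unless said otherwise.

For this rearrangement the calculation finds a 36.3 kcal/mol barrier. The blind guess of 35.0 kcal/mol for the barrier lies 1.3 kcal/mol under the calculated value. The step as a whole carries a 10.3 kcal/mol reaction energy between the minima at either end. The path was traced from a single starting conformer.

Next come the bonds themselves. GFN2-xTB gave the Wiberg bond orders. Around the ring the saddle point has C2-C9 with a bond order of 1.19 in the transition state, C9-C3 with a bond order of 1.23 and C3-C5 with a bond order of 1.50. Along the allyl chain the same structure has C8-C4 with a bond order of 1.49 and C7-C8 with a bond order of 1.45. At the oxygen there is O11-C2 with a bond order of 1.46. The two bonds drawn as made and broken appear as C7-C9 with a bond order of 0.35 and C4-O11 with a bond order of 0.29.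

Now the distances. For the forming bond the product has a C7-C9 distance of 1.56 Å at the product end of the path, and the saddle point has C7-C9 of length 2.16 Å at the saddle point. The forecast of 2.35 Å for C7-C9 is 0.19 Å longer than the calculated value. For the breaking bond the reactant has C4-O11 of length 1.44 Å at the start of the path, and the saddle point has a C4-O11 separation of 2.11 Å in the transition structure. The guess of 2.20 Å for C4-O11 is 0.09 Å longer than the calculated value. The potential approximates ωB97M-V/def2-TZVPD. To match DFT on like steps, the energy of the saddle point was lowered by three tenths of a kcal/mol.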